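The step as drawn is `CC[n:5]1[n:2][c:1](-c2cccnc2)[o:6][c:3]1=O>>CC[N-:5][N+:2]#[C:1]c1cccnc1.O=[C:3]=[O:6]`. As drawn, from left to right, this step is a loss of carbon dioxide from a 1,3,4-oxadiazol-2(3H)-one to a nitrile imine. The bonds to be broken are two, C1-O6 and N5-C3, and the drawing marks none to be made. Both lie in the five-membered ring of the reactant, which runs N5, N2, C1, O6, C3 and closes back on N5. C3 is the carbonyl carbon of that ring: it bears an exocyclic oxygen and stands between O6 and N5. N5 carries an ethyl group, and C1 carries a pyridine ring, attached through the carbon meta to the pyridine nitrogen. Losing these two bonds leaves two fragments. One is carbon dioxide, made of C3, O6 and the exocyclic oxygen; there C3-O6 rises to a double bond. The other is an open chain: the ethyl group on N5, then N2, then C1 with its pyridine ring. It is drawn with a formal negative charge on N5, a formal positive charge on N2 and a triple bond between N2 and C1. As its zero a barrier has the reactant at its lowest located minimum; a solvent model enters by single points alone, on the geometries optimised in the gas phase; the barriers told here are electronic energies, all at B3LYP-D3(BJ)/def2-SVP. This step's barrier is 54.5 kcal/mol in the gas phase and 51.4 kcal/mol in a conductor-like polarizable continuum model of acetonitrile: a change of -3.1 kcal/mol. Taking the 111 counted steps of the class together, the shift of the barrier has -4.0 kcal/mol as its median and -5.4 kcal/mol to -2.7 kcal/mol as the span of eight in ten; this step, itself counted, lies within that span. When a further step of the class is taken up, the barrier in the gas phase less 4.0 kcal/mol serves as the estimate of the one in the conductor-like model of acetonitrile; that estimate has a margin of 1.4 kcal/mol, the span's greatest distance from the median; the margin speaks of the shift alone and leaves open whether the continuum model is right. With this step's own numbers the rule reads 54.5 kcal/mol less 4.0 kcal/mol, or 50.5 kcal/mol; computed in the conductor-like model of acetonitrile, the barrier is 51.4 kcal/mol; the two lie 0.9 kcal/mol apart, inside the margin; without the 4.0 kcal/mol of the rule the gap is 3.1 kcal/mol.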